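What sits on the reacting atoms? Take the reaction as drawn, `N[CH:9]=[O:1].CN(C)[CH:7]([CH3:6])[CH3:8]>>CN(C)[CH:7]=[CH2:8].N[CH:9]([OH:1])[CH3:6]`, and you find an amino group and a hydrogen on C9, which is doubly bonded to O1, and a dimethylamino group and a hydrogen on C7, which is flanked by the two methyl carbons C6 and C8.

In this step, as in every member of its class, a carbon-carbon bond forms, a hydrogen-oxygen bond forms, a carbon-carbon bond breaks, a carbon-hydrogen bond breaks, a carbon-carbon single bond becomes a double bond and a carbon-oxygen double bond becomes a single bond; the members are steps that start from two molecules, all from a public data set and recomputed here.

The sorting looks at the changing bonds and at which of them share an atom, at nothing beyond in the molecules; the members hold up to 10 non-hydrogen atoms.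

Who are the two partners here? The molecule on the left is formamide, and the one on the right is a tertiary amine whose nitrogen carries an isopropyl group next to its two methyl groups. What happens to C6? It changes partner: C6-C7 breaks and C9-C6 forms. And C8? It gives up one hydrogen, H8: the C8-H8 bond breaks and O1-H8 forms. What of the two remaining bonds? C7-C8 rises to a double bond and C9-O1 drops to a single bond. At the saddle point the reacting atoms form a ring of six atoms: C9, O1, H8, C8, C7 and C6. What is new in the products? One is an enamine, in which C7 bears the dimethylamino group and a new double bond to the methylene end C8. The other is an amino alcohol, in which C9 now bears a hydroxyl group and the methyl group C6 beside its amino group and its hydrogen.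

The two barriers told here count from the separated molecules; in this class two molecules meet at the saddle point; all at B3LYP-D3(BJ)/def2-SVP, geometries and harmonic frequencies too, as ideal gases at 298.15 K and 1 atm each.

To reach a free energy of activation the electronic barrier is corrected for zero-point energy, for thermal enthalpy and, through minus the temperature times its change, for entropy.

A correction of +11.0 kcal/mol leads from this step's barrier of 72.8 kcal/mol in electronic energy to 83.8 kcal/mol in free energy.

+12.2 kcal/mol is the entropy term by itself: where two molecules moved and turned freely, one unit does so at the saddle point, and the rest has become vibration.

48 of this class's steps give a median correction of +10.3 kcal/mol; their middle four fifths span +8.5 kcal/mol to +12.5 kcal/mol; the step told here lies inside that range.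

Adding 10.3 kcal/mol to the electronic barrier of each of these steps gave the one in free energy to within 2.2 kcal/mol in at least four cases in five: the margin to keep.

Tried on this step: 72.8 kcal/mol and 10.3 kcal/mol add up to 83.1 kcal/mol; the calculation gives 83.8 kcal/mol: 0.7 kcal/mol off, inside the margin.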